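The forecaster could see the two drawn structures, the list of bonds that change, and the fact that the path under study runs through a boat. It could see no energy, no distance and no bond order from the calculation.

The starting material is `C=COCC(=C)c1ccccn1`, an allyl vinyl ether with a pyridine ring on the central carbon of the allyl part. With labels it reads `c1ccc([C:8]([CH2:1][O:5][CH:2]=[CH2:6])=[CH2:3])nc1`. The product is the aldehyde `[CH2:1]=[C:8]([CH2:3][CH2:6][CH:2]=[O:5])c1ccccn1`. Reading one drawing against the other, the work is done by six atoms: C3, C8, C1, O5, C2 and C6. The bond C6-C3 forms, joining the two methylene ends. The bond O5-C1 breaks, cutting the ether. C2-O5 rises to a double bond and becomes the aldehyde carbonyl. C1-C8 rises to a double bond as well, while C6-C2 drops to a single bond and C8-C3 drops to a single bond. The pyridine ring stays on C8 throughout and is attached to none of the four atoms of the forming and breaking bonds. At the transition state the reacting atoms form a ring of six atoms, in the boat shape.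

From this the forecaster reasoned toward a barrier. It thought that a rearrangement of this type through a chair would already need a high activation free energy. It argued that the boat stacks the two three-atom fragments eclipsed, and that this should cost extra on top of the chair value. The pyridine ring was expected to help only slightly, by conjugating with the double bond developing at C1-C8. The forecaster judged its influence to be small, since it sits on neither a bond-making nor a bond-breaking atom.

On geometry, the forecaster pictured a fairly symmetric saddle point. The breaking carbon-oxygen bond was expected to be clearly stretched, and the forming carbon-carbon bond was expected to be still long. The forecaster reasoned that in a boat the two terminal carbons would approach more directly, so it guessed the forming bond somewhat shorter than it would for a chair. It assumed that making and breaking would each be roughly midway, so the transition state should be central.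

Now the optimised structures. The ether bond starts with O5-C1 measuring 1.42 Å at the reactant end of the path, and the saddle point has O5-C1 measuring 1.94 Å at the transition state. For this distance, the forecast of 1.95 Å for O5-C1 was 0.01 Å too long, which counts as a hit. The new carbon-carbon link shows C6-C3 measuring 2.38 Å, against C6-C3 measuring 1.54 Å at the product end of the path. The blind forecast of 2.22 Å for C6-C3 at the transition state was 0.16 Å too short.

How far has each bond come at that point? A word on terms: by bond order is meant the Wiberg bond order in the IAO basis, by charge the IAO charge, at B3LYP-D3(BJ)/def2-SVP. The saddle point carries a C6-C3 bond order of 0.32 at the transition state and an O5-C1 bond order of 0.42. Around the rest of the ring the calculation finds a C2-O5 bond order of 1.40, a C1-C8 bond order of 1.36 and a C6-C2 bond order of 1.52, and the sixth link has a C8-C3 bond order of 1.47. Expressed as progress, C6-C3 has covered 32% of the way to its product bond order, and O5-C1 has covered 55% of the way to its product bond order. Making thus lags further behind breaking than in the forecaster's guess that each would be roughly midway. Over the pair, the two forming and breaking bonds have made 44% of their change in bond order on average. As to where the saddle point lies along the way, the blind forecast that the transition state would be central holds: the saddle point is central. On the course of the path, the path has a single stage.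

The charges on the ether oxygen give one further look at the cleavage: O5 with a charge of -0.33 e at the reactant end of the path stands beside O5 with a charge of -0.42 e at the transition state.

That leaves the energies, and the convention comes with them: unless something else is named, an energy here is a free energy (harmonic, 1 atm) at ωB97M-V/def2-TZVP on geometries from B3LYP-D3(BJ)/def2-SVP in the gas phase, and a barrier is counted from the reactant at its lowest located minimum. The rearrangement to the aldehyde comes with a -18.2 kcal/mol reaction energy in free energy (harmonic, 1 atm) between the separate, relaxed molecules of the two sides at ωB97M-V/def2-TZVP//B3LYP-D3(BJ)/def2-SVP in the gas phase. Getting over the boat saddle point takes a barrier of 35.7 kcal/mol in free energy (harmonic, 1 atm) above the reactant at its lowest located minimum at ωB97M-V/def2-TZVP//B3LYP-D3(BJ)/def2-SVP in the gas phase. Set against that figure, the blind forecast of 35.0 kcal/mol for the barrier in free energy (harmonic, 1 atm) above the reactant at its lowest located minimum at ωB97M-V/def2-TZVP//B3LYP-D3(BJ)/def2-SVP in the gas phase was 0.7 kcal/mol too low, which counts as a hit.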